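How do `C#[N+][CH2-]` and `CC(C)=CC(C)(C)C` combine, and what barrier does each of the two possible orientations have?

Start with the atoms as drawn, `[CH:5]#[N+:6][CH2-:4]` and `CC(C)(C)[CH:7]=[C:8](C)C`. In the first molecule, C5 carries one hydrogen and is bound to N6 by a triple bond. C4 is a methylene end bound to N6, and the formal charges are plus on N6 and minus on C4. In the second molecule, C7 and C8 are the two ends of the double bond, and they carry different groups. C7 bears one hydrogen and a tert-butyl group, while C8 bears two methyl groups and no hydrogen.

Two new carbon-carbon bonds must form, and C7-C8 drops to a single bond. Each product is a five-membered ring with one carbon-nitrogen double bond. The fork lies in which carbon of the alkene goes to which end of the other partner. Path 1 is `[CH:5]#[N+:6][CH2-:4].CC(C)(C)[CH:7]=[C:8](C)C>>CC(C)(C)[C@H:7]1[CH2:4][N:6]=[CH:5][C:8]1(C)C`: C5-C8 forms and C4-C7 forms, giving `CC(C)(C)[C@H]1CN=CC1(C)C`, with the methylene carbon bound to the carbon that bears the tert-butyl group. Path 2 is `[CH:5]#[N+:6][CH2-:4].CC(C)(C)[CH:7]=[C:8](C)C>>CC(C)(C)[C@H:7]1[CH:5]=[N:6][CH2:4][C:8]1(C)C`: C5-C7 forms and C4-C8 forms, giving `CC(C)(C)[C@H]1C=NCC1(C)C`, with the methylene carbon bound to the carbon that bears the two methyl groups.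

From these structures the forecaster reasoned, probably mistakenly, that C4 would behave as the nucleophilic end and that C5 would behave as the electrophilic end; in a simple nitrile ylide such as this, the nucleophilic end is usually the nitrile carbon, C5. The forecaster reasoned that the occupied orbital of the alkene would have its larger lobe on C7 and, from its premise about the ylide's ends, that this lobe should pair with the empty orbital at C5. The forecaster argued that C8 would tolerate positive character and, from the same premise, that C4 should bond there. The forecaster pictured the slim, rod-like C5 approaching C7 on path 2. It expected the bent methylene end C4 to press against the tert-butyl group on path 1. The forecaster expected that path 2 would have the lower barrier.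

The setting, unless another is named: electronic energy, ωB97M-V/def2-TZVP//B3LYP-D3(BJ)/def2-SVP, the gas phase, with a barrier measured from the separated molecules. As to the two barriers, the blind forecast that path 2 would have the lower barrier does not hold: the barrier in electronic energy above the separated molecules at ωB97M-V/def2-TZVP//B3LYP-D3(BJ)/def2-SVP in the gas phase on path 1, 11.9 kcal/mol, and that on path 2, 11.6 kcal/mol, are about the same.

The next question is how each path stands at its saddle point. The bond orders are of Wiberg's kind, in the IAO basis and the charges are IAO charges, at B3LYP-D3(BJ)/def2-SVP. Take path 1: C5-C8 has covered 26% of the way to its product bond order at the transition state of path 1, and C4-C7 has covered 26% of the way to its product bond order. At the transition state of path 1, C5-C8 and C4-C7 are about equally far along. Turning to path 2, C5-C7 has covered 25% of the way to its product bond order at the transition state of path 2, and C4-C8 has covered 27% of the way to its product bond order. C4-C8 and C5-C7 are about equally far along at the transition state of path 2. For the place of the saddle points along the paths, the transition state is early in both paths.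

Now the charges, beginning with the carbons of the first molecule: the two paths are about the same in the charge on C5 and the charge on C4, all at the transition state. The two alkene carbons are the atoms to read next. Path 1 carries -0.19 e on C7 at the transition state of path 1 beside 0.03 e on C8. Path 2 carries -0.15 e on C7 at the transition state of path 2 beside -0.01 e on C8.

Setting the two paths side by side, the barrier in electronic energy above the separated molecules at ωB97M-V/def2-TZVP//B3LYP-D3(BJ)/def2-SVP in the gas phase of path 2 and that of path 1 lie 0.3 kcal/mol apart, which counts as about the same. Path 2 and path 1 lie too close to name a winner. For the two products, the reaction energy in electronic energy between the separate, relaxed molecules of the two sides at ωB97M-V/def2-TZVP//B3LYP-D3(BJ)/def2-SVP in the gas phase on path 1, -73.7 kcal/mol, and that on path 2, -73.6 kcal/mol, are about the same. One further pair of barriers remains to be read: the barrier in electronic energy above the separated molecules at B3LYP-D3(BJ)/def2-SVP in the gas phase on path 1, 9.1 kcal/mol, and that on path 2, 8.7 kcal/mol, are about the same.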